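Start with what the forecaster had in hand: the two structures, the bonds that change, the level, the medium and the question asked. Of the calculation it saw no number at all. Put yourself in that seat, and take the step as drawn: `Cl[C:8]#[N+:2][N-:4]c1ccccc1.COC(=O)[CH:7]=[CH2:1]>>COC(=O)[C@@H:7]1[C:8](Cl)=[N:2][N:4](c2ccccc2)[CH2:1]1`. The step drawn here, read from left to right, is a 1,3-dipolar cycloaddition of a nitrile imine to an alkene. Partner A is `Cl[C:8]#[N+:2][N-:4]c1ccccc1`, which bears N2, N4 and C8, and partner B is `[CH2:1]=[CH:7]C(=O)OC`, which bears C1 and C7.

What can you read off the drawing? C8 carries the chlorine, N4 carries the phenyl group, C7 carries the ester group, and C1 is a methylene end. C8 and N4 are the two ends of the chain through N2, and C7 and C1 are the two ends of the alkene. Two bonds form, C8-C7 and N4-C1, and a five-membered ring closes. C7-C1 drops to a single bond, and C8-N2 is drawn triple on the left and double on the right.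

How would somebody reason from this alone? The forecaster reasoned that partner A would be the electron-rich molecule and partner B the electron-poor one. It reasoned that the strongest donor-acceptor contact would lie at C8-C7. That bond should be the shorter of the two at the transition state, and N4-C1 should stand noticeably longer. The forecaster thought the chlorine and the phenyl group would temper partner A somewhat. The forecaster thought the ester on C7 would make the attack at that carbon harder. The transition state should lie early, with both forming bonds still long.

So what does the optimised structure look like? Start with C8-C7. The saddle point has C8-C7 at 2.40 Å at the transition state; the forecast of 2.20 Å for C8-C7 proved 0.20 Å too short. Now N4-C1. Here the structure has N4-C1 at 2.39 Å; the forecast of 2.38 Å for N4-C1 proved 0.01 Å too short, which counts as a hit. The closed ring then holds C8-C7 at 1.52 Å at the product end of the path and N4-C1 at 1.47 Å.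

How far have the bonds come? For that question, by bond order is meant the Wiberg bond order in the IAO basis, by charge the IAO charge, at B3LYP-D3(BJ)/def2-SVP. The two new contacts carry a bond order of 0.18 for C8-C7 at the transition state and a bond order of 0.20 for N4-C1. The bonds that the partners bring along carry a bond order of 2.01 for C8-N2, a bond order of 1.67 for C7-C1 and a bond order of 1.42 for N2-N4. C8-C7 has made 19% of its change in bond order, and N4-C1 has made 21% of its change in bond order. On average the two forming bonds stand at 20% of their change in bond order. The blind forecast that the transition state would be early holds: the transition state is early.

Now look at the motion across the saddle point, which has a single imaginary frequency of 221i cm-1. C8-C7 makes up 50% of the stretching of the two forming bonds in the imaginary mode, and N4-C1 makes up 50% of the stretching of the two forming bonds in the imaginary mode. The path has a single stage, and at the transition state, N4-C1 and C8-C7 are about equally far along.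

What does all this cost? The level is ωB97M-V/def2-TZVP//B3LYP-D3(BJ)/def2-SVP in the gas phase, the energies are given in electronic energy and a barrier is counted from the separated molecules, unless something else is named. Reaching the saddle point takes 7.7 kcal/mol of electronic energy to distort partner A into its transition-state shape at B3LYP-D3(BJ)/def2-SVP in the gas phase. It also takes 1.7 kcal/mol of electronic energy to distort partner B into its transition-state shape at B3LYP-D3(BJ)/def2-SVP in the gas phase. Against these stands an electronic interaction energy of -13.1 kcal/mol between the two distorted partners at the transition state at B3LYP-D3(BJ)/def2-SVP in the gas phase. The whole step ends with a reaction energy that comes to -73.6 kcal/mol between the separate, relaxed molecules of the two sides, in electronic energy at ωB97M-V/def2-TZVP//B3LYP-D3(BJ)/def2-SVP in the gas phase.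

And the climb itself? One starting point gives a 6.2 kcal/mol barrier above the complex of the two partners, in electronic energy at ωB97M-V/def2-TZVP//B3LYP-D3(BJ)/def2-SVP in the gas phase. The other gives a 0.3 kcal/mol barrier above the separated molecules, in electronic energy at ωB97M-V/def2-TZVP//B3LYP-D3(BJ)/def2-SVP in the gas phase. The blind forecast of 13.5 kcal/mol for the barrier in electronic energy above the separated molecules at ωB97M-V/def2-TZVP//B3LYP-D3(BJ)/def2-SVP in the gas phase proved 13.2 kcal/mol too high.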